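Right, the drawing comes first: `O=C1CC[N+:6](=[CH2:7])[N-:3]1.CC(C)O[CH:1]=[CH2:5]>>CC(C)O[C@H:1]1[N:3]2C(=O)CC[N:6]2[CH2:7][CH2:5]1`.

I take the first partner. It is a five-membered ring with a carbonyl group and two methylene groups in it, and its other two ring members are nitrogens. N3 carries the negative charge and is bonded to the carbonyl carbon. N6 carries the positive charge, is bonded to N3 and to a ring methylene, and holds C7 by a double bond. C7 is a methylene end outside the ring. Now the second partner. C1 carries the oxygen of the isopropoxy group and one hydrogen. C5 is the methylene end of that double bond.

As drawn, from left to right, this step is a 1,3-dipolar cycloaddition of an azomethine imine to an alkene.

I commit to the bonds. C7-C5 forms. N3-C1 forms. C7-N6 drops to a single bond. C5-C1 drops to a single bond. C1, N3, N6, C7 and C5 then make up a new ring. The isopropoxy group stays on C1. The transition state on this path has the endo shape, with isopropoxy as the reference group.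

Before any number I fix my terms. What follows is electronic energy at B3LYP-D3(BJ)/def2-SVP in the gas phase, with each barrier counted from the complex of the two partners, wherever nothing else is named. By bond order is meant the Wiberg bond order in the IAO basis.

Now I look at C7 and C5, then at N3 and C1. Once 2% of the stretch of the path in which the bonds change lies behind, the electronic energy at B3LYP-D3(BJ)/def2-SVP in the gas phase has come to 5.0 kcal/mol above the complex of the two partners; C7-C5 measures 2.67 Å (bond order 0.07), N3-C1 measures 2.74 Å (0.05).

Where does the transition state lie? The transition state lies at 36% of the stretch of the path in which the bonds change. How high does it stand? The calculation finds a barrier of 12.7 kcal/mol in electronic energy above the complex of the two partners at B3LYP-D3(BJ)/def2-SVP in the gas phase. Beside it stands a barrier of 16.2 kcal/mol in electronic energy above the complex of the two partners at ωB97M-V/def2-TZVP//B3LYP-D3(BJ)/def2-SVP in the gas phase.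

I go back to C7-C5 and N3-C1 at that same point. Once 36% of the stretch of the path in which the bonds change lies behind, the electronic energy at B3LYP-D3(BJ)/def2-SVP in the gas phase has come to 12.7 kcal/mol above the complex of the two partners; C7-C5 measures 2.08 Å (bond order 0.45), N3-C1 measures 2.48 Å (0.20). The point at 36% of that stretch is not the path's end: its energy stands 41.2 kcal/mol above the minimum at the product end of the path. In the calculation the step has a reaction energy that comes to -28.5 kcal/mol in electronic energy between the minima at the two ends of the path at B3LYP-D3(BJ)/def2-SVP in the gas phase.

Do C7-C5 and N3-C1 change together or one after the other? Along the path C7-C5 changes before N3-C1. Along the path the bonds change in one stage.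

By which point has each bond made half of its change? C7-C5 has made half of its change by 39% of the stretch of the path in which the bonds change, and N3-C1 has made half of its change by 67% of that stretch.

Which of the two has come further at the transition state? At the transition state, C7-C5 is further along than N3-C1.

Is that transition state early or late? Early or late is judged here by the bond orders: on average the two forming bonds have come 33% of their way at the transition state (early under 40%, late over 60%), which makes it early; the place on the way, in per cent of the stretch, is a second measure.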